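The bonds to make and break in `COC(=O)O[C:8]1=[CH:4][CH:9]=[CH:3][C@@H:1]1[SiH:6](C)C>>COC(=O)O[C:8]1=[CH:1][C@@H:3]([SiH:6](C)C)[CH:9]=[CH:4]1` are these: Si6-C3 forms and Si6-C1 breaks. Nothing joins the molecule and nothing leaves it, so this is one compound turning into an isomer. The ring is a cyclopentadiene of five carbons: C1, C3, C9, C4 and C8. In the reactant, C1 is the one ring carbon with four single bonds. It carries the dimethylsilyl group, a hydrogen and its two ring neighbours, C3 and C8. The other four ring carbons hold the two double bonds as drawn, at C4-C8 and C3-C9, with a single bond at C9-C4 between them. C8 carries the methyl carbonate group through an oxygen, while C3, C9 and C4 each carry one hydrogen.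

Now walk the silicon one position round the ring, from C1 to its neighbour C3. C3 then has four single bonds and C1 is one bond short, so the double bonds have to move as well. In the product they stand at C1-C8 and C9-C4. The silicon keeps its two methyl groups and its hydrogen, every ring hydrogen stays on its carbon, and the carbonate stays on C8. The stereocentre as drawn passes from C1 to C3. In the reactant the silicon-bearing carbon is bonded directly to C8, and in the product C1 stands between them. What does this walk of one position cost?

No structure was relaxed in a solvent: each number there rests on single points at the gas-phase geometries and is set against the gas phase; energies are electronic, at B3LYP-D3(BJ)/def2-SVP, the barrier counted from the minimum at the reactant end of the path; 0.5 kcal/mol or less counts as about the same. The calculation gives this shift a barrier of 14.4 kcal/mol in the gas phase. In acetonitrile the conductor-like model raises the barrier by 0.4 kcal/mol and SMD raises it by 0.7 kcal/mol: the first counts as about the same as in the gas phase. In toluene the conductor-like model raises the barrier by 0.2 kcal/mol and SMD raises it by 0.7 kcal/mol: the first counts as about the same as in the gas phase. Between the two solvents in the conductor-like model the barrier differs by 0.2 kcal/mol, which counts as about the same. Charges are IAO charges. The labelled atoms are the silicon Si6 and the ring carbons C1, C3, C4, C8 and C9, where Si6-C3 forms, Si6-C1 breaks, C1-C8 and C9-C4 rise to double bonds, and C3-C9 and C4-C8 drop to single bonds. At the transition state the labelled atoms bear about as much charge, signs aside, as at the reactant end of the path. Take 100 steps computed alike whose labelled atoms bear about as much charge, signs aside, at the transition state: acetonitrile in the conductor-like model lowers the barrier in 48 of them, leaves it about the same in 35 and raises it in 17; this step is among the 35 with about the same barrier; in SMD acetonitrile raises this step's barrier.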